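In `[CH:8]#[N+:9][NH-:1].C[Si](C)(C)[C:5]#[CH:7]>>C[Si](C)(C)[c:5]1[cH:8][n:9][nH:1][cH:7]1` the bonds that have to be made are C8-C5 and N1-C7, each joining an atom of one molecule to an atom of the other. As drawn, from left to right, this step is a 1,3-dipolar cycloaddition of a nitrile imine to an alkyne. The left side holds two molecules. In `[CH:8]#[N+:9][NH-:1]` the chain of three atoms runs from C8 through N9 to N1: C8-N9 is drawn as a triple bond, N9 bears a formal positive charge and N1 a formal negative charge. In `[CH:7]#[C:5][Si](C)(C)C` the triple bond is C5-C7. The right side holds one molecule, `C[Si](C)(C)[c:5]1[cH:8][n:9][nH:1][cH:7]1`, a five-membered ring of three carbons and two nitrogens with no formal charge. No bond is drawn as broken outright; what is gone is the two triple bonds, C8-N9 and C5-C7, both drawn as ring bonds on the right. At the reacting atoms, the trimethylsilyl group stands on C5, while C7, C8 and N1 each carry one hydrogen. C8 therefore finds its new partner in the silylated alkyne carbon, and N1 in the terminal one. The two reaction energies told here are taken between the separate, relaxed molecules of the two sides, as the product side's energy less the reactant side's; the class is one in which two molecules become one; energies, geometries and harmonic frequencies alike come from B3LYP-D3(BJ)/def2-SVP, gas phase. The correction of this step is +6.9 kcal/mol: its reaction energy is -104.8 kcal/mol in electronic energy and -97.9 kcal/mol with zero-point energy. Zero-point energy is what vibrations hold even at absolute zero; one molecule made from two has more vibrations than the two had together. Over all 22,029 computed steps in which two molecules become one, whatever their class, none larger than 28 non-hydrogen atoms, the median of the corrections is +4.5 kcal/mol and four in five fall between +3.4 kcal/mol and +5.6 kcal/mol; for a step whose class is not counted, that gives: electronic reaction energy plus 4.5 kcal/mol, margin 1.1 kcal/mol. That count is mostly of cycloadditions, though, and a whole class of any kind can lie outside its margin. In this one class 384 steps are counted: median correction +5.8 kcal/mol, four fifths of them between +5.3 kcal/mol and +7.0 kcal/mol; this step lies inside that range. The reaction energy with zero-point energy of a further step of this class is estimated by its electronic reaction energy plus 5.8 kcal/mol, the margin being 1.2 kcal/mol (how far that range reaches from its median); a margin here is on the correction alone, not on the reaction energy's own accuracy. For this step the count of molecules alone leads to -100.3 kcal/mol, the calculation to -97.9 kcal/mol: a gap of 2.4 kcal/mol, outside the count's margin of 1.1 kcal/mol. The class's rule, worked likewise: -104.8 kcal/mol plus 5.8 kcal/mol gives -99.0 kcal/mol, 1.1 kcal/mol from the computed -97.9 kcal/mol, inside the class's margin of 1.2 kcal/mol; here the class's rule comes nearer.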